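`C[C:1](C)=[N+:8]=[N-:7].C1COC([C:9]#[CH:5])O1`

Two methyl groups sit on C1, the carbon end of the diazo unit, and N7 is the bare terminal nitrogen beyond N8; on the alkyne, C9 carries a five-membered ring with two oxygens and C5 carries a single hydrogen: `C[C:1](C)=[N+:8]=[N-:7].C1COC([C:9]#[CH:5])O1>>C[C:1]1(C)[N:8]=[N:7][CH:5]=[C:9]1C1OCCO1`. The step drawn here, read from left to right, is a 1,3-dipolar cycloaddition of a diazo compound to an alkyne. C1-C9 and N7-C5 form, C1-N8 drops to a single bond and C5-C9 drops to a double bond, closing a five-membered ring that holds both methyl groups on C1.

The forecaster reasoned that the two methyl groups would raise the electron density on C1 and make it the nucleophilic end. That end should pair with the more electrophilic alkyne carbon, and the forecaster took that carbon to be C9 next to the ring oxygens, probably mistakenly, as it is more likely the terminal C5. The two methyl groups and the oxygen ring should add some cost at the C1-C9 contact. The forecaster reasoned that the alkyne had no carbonyl or cyano group beside it, so its barrier should stand above that of an ester-substituted alkyne. The forecaster reasoned that two new sigma bonds would replace an alkyne pi bond and the weak pi system of the dipole. It expected the ring closure to release energy.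

What does it cost to reach the saddle point? Here the level is ωB97M-V/def2-TZVP//B3LYP-D3(BJ)/def2-SVP in the gas phase, energies are told in electronic energy and a barrier is measured from the complex of the two partners, save where something else is named. The calculation arrives at a barrier of 14.8 kcal/mol above the complex of the two partners, in electronic energy at ωB97M-V/def2-TZVP//B3LYP-D3(BJ)/def2-SVP in the gas phase. The blind forecast of 13.0 kcal/mol for the barrier in electronic energy above the complex of the two partners at ωB97M-V/def2-TZVP//B3LYP-D3(BJ)/def2-SVP in the gas phase proved 1.8 kcal/mol too low, which counts as a hit.

The bare electronic figure is the starting point for the corrections. The first of them leaves a barrier of 15.0 kcal/mol above the complex of the two partners, in electronic energy with zero-point energy at ωB97M-V/def2-TZVP//B3LYP-D3(BJ)/def2-SVP in the gas phase. Going from electronic energy to electronic energy with zero-point energy at B3LYP-D3(BJ)/def2-SVP in the gas phase moves the barrier, counted from the complex of the two partners, by 0.2 kcal/mol: the two values count as about the same. Next comes a barrier of 13.9 kcal/mol above the complex of the two partners, in enthalpy at ωB97M-V/def2-TZVP//B3LYP-D3(BJ)/def2-SVP in the gas phase. Going from electronic energy to enthalpy at B3LYP-D3(BJ)/def2-SVP in the gas phase moves the barrier, counted from the complex of the two partners, by 0.9 kcal/mol: the two values count as about the same. A chemist planning a reaction tends to look at a barrier of 19.0 kcal/mol above the complex of the two partners, in free energy (harmonic, 1 atm) at ωB97M-V/def2-TZVP//B3LYP-D3(BJ)/def2-SVP in the gas phase. Going from electronic energy to free energy (harmonic, 1 atm) at B3LYP-D3(BJ)/def2-SVP in the gas phase raises the barrier, counted from the complex of the two partners, by 4.2 kcal/mol.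

The soft vibrations get a separate treatment. The method after Grimme places each vibration's entropy between that of a harmonic oscillator and that of a free rotor, the softer the vibration the closer to the rotor, while zero-point energy and enthalpy stay harmonic. This treatment yields a barrier of 17.3 kcal/mol above the complex of the two partners, in free energy (low modes after Grimme, 1 atm) at ωB97M-V/def2-TZVP//B3LYP-D3(BJ)/def2-SVP in the gas phase. Going from electronic energy to free energy (low modes after Grimme, 1 atm) at B3LYP-D3(BJ)/def2-SVP in the gas phase raises the barrier, counted from the complex of the two partners, by 2.5 kcal/mol.

The standard state is the last thing to change. The harmonic treatment there gives a barrier of 19.0 kcal/mol above the complex of the two partners, in free energy (harmonic, 1 M) at ωB97M-V/def2-TZVP//B3LYP-D3(BJ)/def2-SVP in the gas phase. The treatment after Grimme there gives a barrier of 17.3 kcal/mol above the complex of the two partners, in free energy (low modes after Grimme, 1 M) at ωB97M-V/def2-TZVP//B3LYP-D3(BJ)/def2-SVP in the gas phase.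

Where does the step lead? The functional used for the geometry has a -53.7 kcal/mol reaction energy between the minima at the two ends of the path, in electronic energy at B3LYP-D3(BJ)/def2-SVP in the gas phase. The main calculation has a -58.7 kcal/mol reaction energy between the minima at the two ends of the path, in electronic energy at ωB97M-V/def2-TZVP//B3LYP-D3(BJ)/def2-SVP in the gas phase. The blind forecast of -45.0 kcal/mol for the reaction energy in electronic energy between the minima at the two ends of the path at ωB97M-V/def2-TZVP//B3LYP-D3(BJ)/def2-SVP in the gas phase proved 13.7 kcal/mol too high.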